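`CC(C)[C:8](=[CH2:2])[CH2:9][B-:7](F)(F)[N+:3](C)=[CH2:6]`

The question: across seven members that differ in the group on C8, how high is the barrier, and which other quantity changes from member to member along with it?

Start with the reaction as drawn for the isopropyl member, `CC(C)[C:8](=[CH2:2])[CH2:9][B-:7](F)(F)[N+:3](C)=[CH2:6]>>CC(C)[C:8]([CH2:2][CH2:6][N:3](C)[B:7](F)F)=[CH2:9]`. C8 carries the varied group and stands between two carbons: C2, a methylene end joined to C8 by a double bond, and C9, a methylene joined to B7. B7 bears two fluorines, a formal negative charge and a bond to N3. N3 bears a methyl group, a formal positive charge and a double bond to the methylene C6. In every member C2-C6 forms and C9-B7 breaks, and the reacting atoms C2, C8, C9, B7, N3 and C6 form a ring of six atoms at the transition state. In the drawn product, C2-C8 drops to a single bond, N3-C6 drops to a single bond, and C8-C9 rises to a double bond. That product carries no formal charges.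

The varied group hangs on C8, a ring atom that is an end of neither C2-C6 nor C9-B7. As drawn, the seven groups fall into three sets. Two are open carbon chains joined to C8 through a saturated carbon: isopropyl, branched at that carbon, and propyl, seen in `C=C(CCC)C[B-](F)(F)[N+](=C)C`. One is a five-membered ring with one oxygen, 2-furyl, joined through the carbon next to that oxygen, `C=C(C[B-](F)(F)[N+](=C)C)c1ccco1`. Four are six-membered rings: pentafluorophenyl, with fluorine on all five free ring carbons, `C=C(C[B-](F)(F)[N+](=C)C)c1c(F)c(F)c(F)c(F)c1F`; 3-cyanophenyl and 4-cyanophenyl, which differ in the place of the cyano group, `C=C(C[B-](F)(F)[N+](=C)C)c1cccc(C#N)c1` and `C=C(C[B-](F)(F)[N+](=C)C)c1ccc(C#N)cc1`; and 3-pyridyl, with one ring nitrogen, `C=C(C[B-](F)(F)[N+](=C)C)c1cccnc1`.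

Energies come next. Unless the sentence names something else, read every energy as electronic energy at ωB97M-V/def2-TZVP on geometries from B3LYP-D3(BJ)/def2-SVP in the gas phase and every barrier as measured from the reactant at its lowest located minimum. The members are compared by their boat transition states, and the chair ones are left out.

How high is the climb for each group? In rising order of the barrier in electronic energy above the reactant at its lowest located minimum at ωB97M-V/def2-TZVP//B3LYP-D3(BJ)/def2-SVP in the gas phase: the isopropyl member, 14.7 kcal/mol, and the 2-furyl member, 15.4 kcal/mol, and the propyl member, 15.6 kcal/mol, about the same; the 4-cyanophenyl member, 17.3 kcal/mol, and the 3-pyridyl member, 17.6 kcal/mol, and the 3-cyanophenyl member, 18.0 kcal/mol, about the same; the pentafluorophenyl member, 20.0 kcal/mol. The series spans a range of 5.3 kcal/mol between the lowest and the highest value of the barrier in electronic energy above the reactant at its lowest located minimum at ωB97M-V/def2-TZVP//B3LYP-D3(BJ)/def2-SVP in the gas phase in the series.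

Does the reaction energy change along with the barrier? The open chains come first, with a reaction energy of -26.5 kcal/mol in electronic energy between the reactant and the product, each at its lowest located minimum at ωB97M-V/def2-TZVP//B3LYP-D3(BJ)/def2-SVP in the gas phase for the isopropyl member. Next to it stands a reaction energy of -24.7 kcal/mol in electronic energy between the reactant and the product, each at its lowest located minimum at ωB97M-V/def2-TZVP//B3LYP-D3(BJ)/def2-SVP in the gas phase for the propyl member. The ring with oxygen has a reaction energy of -23.9 kcal/mol in electronic energy between the reactant and the product, each at its lowest located minimum at ωB97M-V/def2-TZVP//B3LYP-D3(BJ)/def2-SVP in the gas phase for the 2-furyl member. Among the six-membered rings, the calculation gives a reaction energy of -22.9 kcal/mol in electronic energy between the reactant and the product, each at its lowest located minimum at ωB97M-V/def2-TZVP//B3LYP-D3(BJ)/def2-SVP in the gas phase for the pentafluorophenyl member. The two cyano groups bring a reaction energy of -24.5 kcal/mol in electronic energy between the reactant and the product, each at its lowest located minimum at ωB97M-V/def2-TZVP//B3LYP-D3(BJ)/def2-SVP in the gas phase for the 4-cyanophenyl member and a reaction energy of -23.8 kcal/mol in electronic energy between the reactant and the product, each at its lowest located minimum at ωB97M-V/def2-TZVP//B3LYP-D3(BJ)/def2-SVP in the gas phase for the 3-cyanophenyl member. The ring with nitrogen has a reaction energy of -23.3 kcal/mol in electronic energy between the reactant and the product, each at its lowest located minimum at ωB97M-V/def2-TZVP//B3LYP-D3(BJ)/def2-SVP in the gas phase for the 3-pyridyl member.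

What of the transition state itself? The bond orders are of Wiberg's kind, in the IAO basis, at B3LYP-D3(BJ)/def2-SVP.

Take the breaking bond in the same three sets. The open chains have C9-B7 at 1.86 Å at the transition state of the isopropyl member and C9-B7 at 1.86 Å at the transition state of the propyl member. The ring with oxygen has C9-B7 at 1.82 Å at the transition state of the 2-furyl member. The six-membered carbon rings show C9-B7 at 1.90 Å at the transition state of the pentafluorophenyl member, C9-B7 at 1.87 Å at the transition state of the 4-cyanophenyl member and C9-B7 at 1.86 Å at the transition state of the 3-cyanophenyl member. Then comes C9-B7 at 1.85 Å at the transition state of the 3-pyridyl member.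

How evenly do the bonds change? The optimised structures carry a synchronicity of 0.85 at the transition state of the isopropyl member, a synchronicity of 0.77 at the transition state of the 2-furyl member and a synchronicity of 0.92 at the transition state of the pentafluorophenyl member. Beside these stand a synchronicity of 0.88 at the transition state of the 4-cyanophenyl member, a synchronicity of 0.84 at the transition state of the 3-pyridyl member and a synchronicity of 0.86 at the transition state of the propyl member. Then comes a synchronicity of 0.86 at the transition state of the 3-cyanophenyl member.

Where along the path does each transition state stand? The transition state of the 2-furyl member is early, and the transition state of the propyl member is early. The transition state of the isopropyl member is central, and the transition state of the pentafluorophenyl member is central. Likewise, the transition state of the 3-cyanophenyl member is central, the transition state of the 3-pyridyl member is central, and the transition state of the 4-cyanophenyl member is central.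

What of the two bonds in the 2-furyl member? The two forming and breaking bonds have made 38% of their change in bond order on average at the transition state of the 2-furyl member, and at the transition state of the 2-furyl member, C2-C6 is further along than C9-B7.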